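`c1cc([C@H:8]2[CH:4]=[CH:1][CH2:5]2)ccn1>>c1cc(/[CH:8]=[CH:4]/[CH:1]=[CH2:5])ccn1` and `c1ccc(C[C@H:8]2[CH:4]=[CH:1][CH2:5]2)cc1>>c1ccc(C/[CH:8]=[CH:4]/[CH:1]=[CH2:5])cc1`.

The two reactions shown share their class: either one, taken from left to right as drawn, is an electrocyclic ring opening of a cyclobutene.

Both reactions start from the same four-membered carbon ring, C8, C4, C1 and C5, and both rework it in the same way. On the left-hand side stands the cyclobutene: C4-C1 is the ring's double bond, C5 is its methylene carbon, and C8 is the ring carbon that carries the substituent, a stereocentre as drawn. On the right-hand side the ring is gone, and an open chain of those four carbons stands in its place, a diene running C8, C4, C1, C5. C8-C5 breaks. C8-C4 rises to a double bond, drawn trans, and C1-C5 rises to a double bond. C4-C1 drops to a single bond. The one group that is changed is the one on C8. In the 4-pyridyl member it is a pyridine ring joined through the carbon opposite its ring nitrogen, and that ring carbon is bonded straight to C8. In the benzyl member it is a phenyl ring on a methylene link, and the link carbon is what is bonded to C8. On each side of both reactions the group sits on C8, an atom whose bonds change; on the right-hand side C8 is the end of the diene opposite C5.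

The structures of reactants and products were optimised once, at B3LYP-D3(BJ)/def2-SVP, and both levels use them; the reaction energies compared are electronic ones, for the gas phase; one definition serves both members: right-hand side less left-hand side, taken between the reactant and the product, each at its lowest located minimum; which member has the lower, that is the more negative, reaction energy is said only for differences above 1.0 kcal/mol.

The 4-pyridyl member's reaction energy at B3LYP-D3(BJ)/def2-SVP amounts to -16.6 kcal/mol, the benzyl member's to -12.9 kcal/mol: a difference of 3.7 kcal/mol, and the 4-pyridyl member lies lower.

At ωB97M-V/def2-TZVP, -11.4 kcal/mol is computed as the reaction energy of the 4-pyridyl member, -9.8 kcal/mol as that of the benzyl member, so that the 4-pyridyl member lies 1.6 kcal/mol lower.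

Subtracting the 4-pyridyl member's reaction energy from the benzyl member's gives the energy of a formal exchange: the benzyl member's reaction forwards, the 4-pyridyl member's backwards.

Between B3LYP-D3(BJ)/def2-SVP and ωB97M-V/def2-TZVP the shifts in reaction energy are +5.2 kcal/mol for the 4-pyridyl member, +3.1 kcal/mol for the benzyl member; with its sign, the difference is +3.7 kcal/mol before and +1.6 kcal/mol after the change, 2.1 kcal/mol apart.

For 177 pairs from 120 reactions of the class, a reaction energy shifts by 3.1 kcal/mol in the median, a difference by 0.7 kcal/mol (sizes only); eight in ten differences change by 1.6 kcal/mol at most; a lower member is named at B3LYP-D3(BJ)/def2-SVP in 114 pairs; at ωB97M-V/def2-TZVP that member stays lower in 95, gives way in none, and the call is too close in 19; this pair is part of that count.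

In the case of one more pair from this class, the difference at B3LYP-D3(BJ)/def2-SVP is kept as the estimate at ωB97M-V/def2-TZVP, with 1.6 kcal/mol either way covering eight cases out of ten; the ranking is kept in 95 of 114 ranked pairs; the 0.7 kcal/mol of a difference compares with 3.1 kcal/mol for a reaction energy on its own: at least double; the 1.6 kcal/mol reflects how the differences scatter, not how accurate either level is.

This pair: a change of 2.1 kcal/mol in the difference, outside the 1.6 kcal/mol that covers eight pairs in ten; at B3LYP-D3(BJ)/def2-SVP as at ωB97M-V/def2-TZVP, the lower reaction energy belongs to the 4-pyridyl member.

How often such an estimate holds was counted on some computed cases of the class; for further cases it may hold less often.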